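`C=[CH:9]C.C[C:3](=O)[O:1]O`

Which of the bonds C3-C9, O1-H9, C9-H9 and C3-O1 have to be made, and which broken, in `C=[CH:9]C.C[C:3](=O)[O:1]O>>C=[C:9](C)[C:3](C)=O.O[OH:1]`? The steps of one class all share one pattern of changing bonds between the same elements; in this step a carbon-carbon bond forms, a hydrogen-oxygen bond forms, a carbon-hydrogen bond breaks and a carbon-oxygen bond breaks; the members are steps that start from two molecules, taken from a public data set and computed anew. The sorting looks at the changing bonds and at which of them share an atom, at nothing beyond in the molecules; the members hold up to 10 non-hydrogen atoms.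

What are the two molecules at the start? One is propene, `C=[CH:9]C`. Its central carbon C9 carries H9, a methyl group and a double bond to a methylene end. The other is peracetic acid, `C[C:3](=O)[O:1]O`. Its carbonyl carbon C3 carries a methyl group, a doubly bonded oxygen and O1, and O1 is joined by a single bond to the oxygen of a hydroxyl group.

What happens at the reacting atoms? C3-O1 breaks and C3-C9 forms, which passes the acetyl unit from O1 to C9. C9-H9 breaks and O1-H9 forms, which passes H9 from C9 to O1. At the saddle point C3, C9, H9 and O1 form a ring of four atoms.

What is new in the products? The ketone `C=[C:9](C)[C:3](C)=O` has a new carbon-carbon bond: C9 now bears the carbonyl carbon C3 where it bore H9. O1 now bears the former H9 beside its hydroxyl group, in hydrogen peroxide, `OO`.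

On geometries from B3LYP-D3(BJ)/def2-SVP throughout: electronic energies in the gas phase, with barriers from the separated molecules. +7.5 kcal/mol: by so much this step's barrier moves from B3LYP-D3(BJ)/def2-SVP, 66.9 kcal/mol, to ωB97M-V/def2-TZVP, 74.4 kcal/mol. Its class, 72 steps computed alike, has a median of +6.3 kcal/mol for that change, with eight of ten from +4.5 kcal/mol to +8.4 kcal/mol: this step lies inside that span. To estimate the barrier at ωB97M-V/def2-TZVP of a next step computed alike, take its barrier at B3LYP-D3(BJ)/def2-SVP, add the median of the class and keep 2.1 kcal/mol as allowance; eight of ten or more of the counted steps lay inside. If nothing is added, this step's barrier at B3LYP-D3(BJ)/def2-SVP is 7.5 kcal/mol off the one at ωB97M-V/def2-TZVP; with the median added the sum reads 73.2 kcal/mol and misses by 1.2 kcal/mol: within the allowance. The 72 steps counted include this step.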